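Start with what you can read off the drawing, `CC(=O)OC[N+:9]([BH-:8](C)C)=[CH2:6]>>CC(=O)OC[N:9]([B:8](C)C)[CH3:6]`. What sits on the reacting atoms? Boron B8 carries two methyl groups and the hydrogen H8, and it is bonded to nitrogen N9. N9 bears a formal plus charge, B8 a formal minus charge. C6 is a methylene carbon, joined to N9 by a double bond. The third group on N9 is a methylene group that carries an acetoxy group, and it stays untouched as drawn. Now compare the right-hand side. H8 has moved to C6, both formal charges are gone, and C6 has become a methyl group on N9.

Which bonds have to change? B8-H8 breaks, H8-C6 forms, and C6-N9 drops to a single bond.

As drawn, from left to right, this step is a hydride shift from boron to carbon in the Lewis adduct of a borane and an imine. The step starts from the Lewis adduct of the borane and the imine, and the B-N bond stays; this calculation treats that adduct alone, in the gas phase.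

The saddle point and the minima on both sides were optimised at B3LYP-D3(BJ)/def2-SVP, and every other level here is a single point on those structures. So two questions are open to you. How high is the barrier at each level? And how far does each number lie from the one at the geometry's own level?

What follows is electronic energy at B3LYP-D3(BJ)/def2-SVP in the gas phase wherever nothing else is named, with each barrier counted from the reactant at its lowest located minimum. For the geometry's own level, the calculation gives a barrier of 25.4 kcal/mol in electronic energy above the reactant at its lowest located minimum at B3LYP-D3(BJ)/def2-SVP in the gas phase. What comes out with another basis set? You get a barrier of 25.3 kcal/mol in electronic energy above the reactant at its lowest located minimum at B3LYP-D3(BJ)/6-31G(d)//B3LYP-D3(BJ)/def2-SVP in the gas phase. And with a different functional on the original basis set? Here you find a barrier of 24.3 kcal/mol in electronic energy above the reactant at its lowest located minimum at PBE0-D3(BJ)/def2-SVP//B3LYP-D3(BJ)/def2-SVP in the gas phase. The remaining level changes both functional and basis set, and it yields a barrier of 24.2 kcal/mol in electronic energy above the reactant at its lowest located minimum at ωB97M-V/def2-TZVP//B3LYP-D3(BJ)/def2-SVP in the gas phase.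

What about the two ends of the step? Taking the same levels in turn, you start from a reaction energy of -39.8 kcal/mol in electronic energy between the separate, relaxed molecules of the two sides at B3LYP-D3(BJ)/def2-SVP in the gas phase. Next comes a reaction energy of -38.9 kcal/mol in electronic energy between the separate, relaxed molecules of the two sides at B3LYP-D3(BJ)/6-31G(d)//B3LYP-D3(BJ)/def2-SVP in the gas phase. The remaining two are a reaction energy of -41.3 kcal/mol in electronic energy between the separate, relaxed molecules of the two sides at PBE0-D3(BJ)/def2-SVP//B3LYP-D3(BJ)/def2-SVP in the gas phase and a reaction energy of -39.5 kcal/mol in electronic energy between the separate, relaxed molecules of the two sides at ωB97M-V/def2-TZVP//B3LYP-D3(BJ)/def2-SVP in the gas phase.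

Now set each barrier beside the one at the geometry's own level. Take the basis set to begin with: going from B3LYP-D3(BJ)/def2-SVP to B3LYP-D3(BJ)/6-31G(d)//B3LYP-D3(BJ)/def2-SVP, in electronic energy in the gas phase, moves the barrier, counted from the reactant at its lowest located minimum, by 0.1 kcal/mol, which counts as about the same. What of the second functional? Here, going from B3LYP-D3(BJ)/def2-SVP to PBE0-D3(BJ)/def2-SVP//B3LYP-D3(BJ)/def2-SVP, in electronic energy in the gas phase, lowers the barrier, counted from the reactant at its lowest located minimum, by 1.1 kcal/mol. And for the remaining level, going from B3LYP-D3(BJ)/def2-SVP to ωB97M-V/def2-TZVP//B3LYP-D3(BJ)/def2-SVP, in electronic energy in the gas phase, lowers the barrier, counted from the reactant at its lowest located minimum, by 1.2 kcal/mol.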